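`[H]/[N:1]=[CH:7]/CC.C[C:5](C)([NH2:9])[CH3:4]`

C4-C7, H9-N1, C5-C4 and N9-H9: these are the bonds to make and break in `[H]/[N:1]=[CH:7]/CC.C[C:5](C)([NH2:9])[CH3:4]>>C[C:5](C)=[NH:9].CC[CH:7]([NH2:1])[CH3:4]`. A carbon-carbon bond forms, a hydrogen-nitrogen bond forms, a carbon-carbon bond breaks, a hydrogen-nitrogen bond breaks, a carbon-nitrogen single bond becomes a double bond and a carbon-nitrogen double bond becomes a single bond: this pattern the step shares with the other members of its class, steps that start from two molecules, all from a public data set, all recomputed at one level. In the steps of one class the same bonds change and the same ones share an atom; the members have at most 10 non-hydrogen atoms. The left-hand molecule is an imine with three carbons and no formal charge: N1 is double-bonded to C7 and bears one hydrogen, while C7 bears one hydrogen and an ethyl group. Its partner, also neutral, is tert-butylamine: C5 is bonded to three methyl groups and to the amino nitrogen N9. C4 is one of those methyl carbons, bonded to C5 and three hydrogens. H9 is one of the two hydrogens on N9. The carbon side of the change is this: C5-C4 breaks and C4-C7 forms, which puts the methyl group on the imine carbon. The hydrogen side is this: N9-H9 breaks and H9-N1 forms. C5-N9 rises to a double bond and C7-N1 drops to a single bond. At the saddle point the reacting atoms form a ring of six atoms. What comes out is the imine of acetone, with N9 bearing one hydrogen and C5 two methyl groups, and sec-butylamine, whose C7 bears the new methyl group and whose N1 bears two hydrogens. The two barriers are taken from the separated molecules; one level serves throughout, B3LYP-D3(BJ)/def2-SVP in the gas phase, for geometries and harmonic frequencies too; in this class two molecules meet at the saddle point. No vibration is ever at rest; what all of them keep at absolute zero is the zero-point energy, and its change enters the barrier. A correction of -2.4 kcal/mol leads from this step's barrier of 64.8 kcal/mol in electronic energy to 62.4 kcal/mol with zero-point energy. 91 steps of the class are counted: their median correction is -1.6 kcal/mol, and four of five run from -3.0 kcal/mol to -0.1 kcal/mol; this step's correction lies inside that range. On a further step of the class take 1.6 kcal/mol off the electronic barrier and keep a margin of 1.5 kcal/mol: that held in at least four of five counted steps. Here: 63.2 kcal/mol with the median correction, 62.4 kcal/mol by the calculation: 0.8 kcal/mol apart, inside the margin. B3LYP-D3(BJ)/def2-SVP puts this step's electronic barrier too low: on the same geometries ωB97M-V/def2-TZVP gives 77.6 kcal/mol.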